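Let us stand at the board and begin with what the forecaster could see: the structures, the bonds that change, the level and the medium, and what was asked. It could see no number of the calculation, and neither do we yet. We write the step as drawn: `CC(c1c2nc(cc(n2nc1)NCc1ccccc1)NC[C@H]1[N:4](C[C@H](O)C1)CCC[CH2:2][Br:9])C>>c1c(cccc1)CNc1n2c(c(cn2)C(C)C)nc(NC[C@H]2[N+:4]3([CH2:2]CCC3)C[C@@H](C2)O)c1.[Br-:9]`. Read left to right, the step is a cyclisation in which an amine drives out bromide from its own chain.

Let us read the drawing. In the reactant N4 is bonded to three carbons, two of them in a ring and one at the head of a chain of four carbons. That chain ends at C2, which bears Br9. In the product N4 carries four carbons, C2 among them, and a formal positive charge, and Br9 stands as bromide. The new ring counts five atoms. Two bonds change: N4-C2 forms and C2-Br9 breaks. Neither of them touches the fused bicyclic core, its isopropyl group or its benzylamino group.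

Now the forecaster's reasoning. The forecaster reasoned that a neutral molecule turning into an ion pair would make the step costly. It argued that the tether would keep the cost of bringing the partners together small. The forecaster expected the tether to bend the angle at C2 away from linear, at a small price. It thought that the departing bromide would gain some stabilisation from the positive charge on the nitrogen. The forecaster thought the nearby ring hydroxyl group might add some of the same help. It concluded with one value for the barrier. The forecaster pictured a late and strongly polarised transition state. It reasoned that C2-Br9 would be stretched beyond its normal length, and that N4-C2 would be longer than a finished bond.

Now we turn to the numbers. The source of the energies and geometries is OrbMol v2, which is a neural network potential. One convention covers them all: gas-phase electronic energy is meant, counted from the path's first minimum, if nothing else is said.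

How high is the barrier? The computation returns a 25.4 kcal/mol barrier. The blind guess of 23.0 kcal/mol for the barrier was 2.4 kcal/mol too low. Across the whole step we write a -9.8 kcal/mol reaction energy, from one end of the path to the other, with the products together as an ion pair. The path was traced from a single initial conformer.

What do the two changing bonds look like? Bond orders are Wiberg values, by GFN2-xTB. On the board go a bond order of 0.29 for N4-C2 in the transition state and a bond order of 0.57 for C2-Br9. By these bond orders the transition state lies earlier than the forecaster pictured.

We add the distances. For the carbon-bromine bond we note C2-Br9 at 1.96 Å at the reactant end of the path and C2-Br9 measuring 2.50 Å in the transition structure. The forecast of 2.55 Å for C2-Br9 lay 0.05 Å too long. The bond between nitrogen and carbon shows N4-C2 of length 1.50 Å in the path's last minimum beside N4-C2 measuring 2.11 Å at the saddle point. The guess of 2.05 Å for N4-C2 was 0.06 Å too short. The potential aims to copy ωB97M-V/def2-TZVPD.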